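`COC(=O)[C:4]1=[C:5](c2cccc(F)c2)[CH2:7][C:2](=[O:9])[CH2:6]1`

Look for C7-C2 and C6-C2 in this reaction, the two bonds that have to break: `COC(=O)[C:4]1=[C:5](c2cccc(F)c2)[CH2:7][C:2](=[O:9])[CH2:6]1>>COC(=O)[C:4]([C:5](c1cccc(F)c1)=[CH2:7])=[CH2:6].[C-:2]#[O+:9]`. As drawn, from left to right, this step is a cheletropic loss of carbon monoxide from a cyclic ketone to a diene. What are you looking at on the left? The reactant, `COC(=O)[C:4]1=[C:5](c2cccc(F)c2)[CH2:7][C:2](=[O:9])[CH2:6]1`, is a five-membered ring built from C4, C5, C7, C2 and C6. Walk round it with me. C4 and C5 are joined by the ring's double bond. C5 is bonded to the methylene carbon C7, C7 to the carbonyl carbon C2, C2 to the second methylene carbon C6, and C6 back to C4. O9 is the ketone oxygen, double-bonded to C2.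

And on the right? You have two molecules: the diene `C=C(C(=C)c1cccc(F)c1)C(=O)OC` and carbon monoxide, `[C-]#[O+]`. Count the atoms, and you find every atom of the reactant in these two products; no hydrogen moves.

Which bonds change on the way across? C7-C2 breaks and C6-C2 breaks, so C2 leaves the ring carrying O9 and nothing else. Does any new bond form between atoms that were unbonded? As drawn, none does; the remaining changes are changes of order in bonds already present. C7-C5 rises to a double bond, and C4-C6 rises to a double bond. C5-C4 drops to a single bond. C2-O9 rises to the triple bond drawn in carbon monoxide, where C2 carries the formal negative charge and O9 the formal positive one.

What does this step bear at its reacting atoms? C4 bears the methyl ester group, attached through the ester's carbonyl carbon. C5 bears a phenyl ring with a fluorine at the meta position. C6 and C7 carry only hydrogens besides their carbon neighbours: each is a methylene carbon in the reactant, and each is a methylene end in the diene. C2 bears no group at all beyond O9 and its two ring neighbours. So the ester group stands on the neighbour of C6, and the fluorophenyl group stands on the neighbour of C7. In the diene, these two groups are on the inner carbons, C4 and C5. Neither group has a bond of its own among those that change.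

Energies are electronic, at B3LYP-D3(BJ)/def2-SVP in the gas phase, counted from the minimum at the reactant end of the path; how far a bond has come means the share made of its change in Wiberg bond order between the path's two ends. The step has a barrier of 53.9 kcal/mol and a reaction energy of +28.5 kcal/mol. The saddle point has C7-C2 at 2.18 Å (bond order 0.37) and C6-C2 at 2.09 Å (bond order 0.42). At the saddle point the two breaking bonds have come 59% of their way on the mean; its class, 333 steps computed alike, has a median of 58%, with eight of ten from 56% to 60%: this step lies at the upper edge of that span, within a point of its end. Cut in two at their median reaction energy, +28.4 kcal/mol, these steps stand so: the less uphill half has its saddle points at a median of 57%, the other half at 58%: within a point of each other: in this class the two halves do not part; this step is of the more uphill half. From class to class: of the 87 classes computed alike, the third whose median reaction energies are the most downhill (-107.9 kcal/mol to -31.5 kcal/mol) has its classes' saddle points at a median of 27%, the middle third 39%, the third at the uphill end (-9.5 kcal/mol to +39.7 kcal/mol) 51%; this step's class, at +28.4 kcal/mol, is of the last third; for related steps textbooks know this direction, the more downhill the earlier the saddle point, as the Hammond postulate. Within 2 points of the median of this step's class: there lie eight of ten or more of its steps, and so much a next step of the class has to allow for. On the same geometries the more reliable ωB97M-V/def2-TZVP gives this step a reaction energy of +23.5 kcal/mol. At ωB97M-V/def2-TZVP the median reaction energy for this step's class would be about +24 kcal/mol in place of +28.4 kcal/mol.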